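`C/[N:1]=[C:5](\CC#N)[O:8][C:6](C)=O`

Start with the groups drawn at the reacting atoms: you have an acetyl group on O8, a methyl group on N1 and a cyanomethyl group on C5, in `C/[N:1]=[C:5](\CC#N)[O:8][C:6](C)=O>>C[N:1]([C:5](CC#N)=[O:8])[C:6](C)=O`. As drawn, from left to right, this step is a Mumm rearrangement.

What is the molecule on the left? It is an open chain in which N1 is joined to C5 by a double bond, and O8 links C5 to the acetyl carbon C6. Read along that stretch and you meet N1, C5, O8 and C6 in turn, with N1 and C6 at its two ends.

And the molecule on the right? It is an imide: N1 now carries the acetyl group and the cyanoacetyl group, and its methyl group stands beside them. You are still looking at one molecule, with the same atoms on both sides.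

Which bonds are new, and which are gone? N1-C6 forms, joining the two ends of that stretch, and O8-C6 breaks. What does this leave at C5? C5-O8 rises to a double bond, and C5-N1 drops to a single bond.

How many carbonyl groups can you count? The left side has one, at C6. The right side has two, at C5 and C6, and both of those carbons are bonded to N1.

A single level serves throughout, B3LYP-D3(BJ)/def2-SVP in the gas phase, for geometries and harmonic frequencies too; for both reaction energies the reactant side's energy is taken off the product side's: a difference between the reactant and the product, each at its lowest located minimum; throughout this class one molecule becomes another. This step has an electronic reaction energy of -18.9 kcal/mol; with zero-point energy it stands at -17.8 kcal/mol: a correction of +1.1 kcal/mol. The correction is a change in zero-point energy, the energy that every vibration keeps even at absolute zero: as many molecules leave as entered, and what changes is how stiff the vibrations are. Whatever the class, over 14,077 computed steps in which one molecule becomes another, the largest with 26 non-hydrogen atoms, the middle one of the corrections is 0.0 kcal/mol; four in five stay between -0.9 kcal/mol and +1.8 kcal/mol; where no class is known, nothing is added to the electronic reaction energy; keep a margin of 1.8 kcal/mol. Among 147 counted steps of this class the median correction is +0.9 kcal/mol; +0.4 kcal/mol to +1.1 kcal/mol holds four in five; this step's own correction lies at the upper end of that range. The class's rule gives a further step's reaction energy with zero-point energy as its electronic reaction energy plus 0.9 kcal/mol, give or take 0.5 kcal/mol, that range's farthest reach from its median; it is the correction's spread that the margin measures: how accurate the reaction energy is at this level is another matter. On this step the coarser rule adds nothing: -18.9 kcal/mol against -17.8 kcal/mol computed, 1.1 kcal/mol apart, inside the coarser rule's margin of 1.8 kcal/mol. Worked with the class's median, -18.9 kcal/mol plus 0.9 kcal/mol comes to -18.0 kcal/mol, 0.2 kcal/mol from the computed -17.8 kcal/mol, inside the class's margin of 0.5 kcal/mol; here the class's rule comes nearer.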